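`C[S@:5]([CH2:2][C:3](C=O)=[CH2:8])=[O:7]>>C[S:5][O:7][CH2:8][C:3](C=O)=[CH2:2]`

`C[S@@:5]([CH2:2][C:3](F)=[CH2:8])=[O:7]>>C[S:5][O:7][CH2:8][C:3](F)=[CH2:2]`

As drawn, from left to right, either reaction is a [2,3]-sigmatropic rearrangement of an allylic sulfoxide or selenoxide (the Mislow-Evans type).

The formyl member and the fluoro member differ at one position: C3 bears a formyl group in the formyl member and a fluorine atom in the fluoro member. Everything else is shared. Each reactant is a methyl sulfoxide: S5 carries a methyl group, O7 and the allylic carbon C2, and C2 is joined to C3, which has a double bond to the terminal methylene C8. In both reactions C8-O7 forms and C2-S5 breaks. C3-C2 rises to a double bond, C8-C3 drops to a single bond and S5-O7 drops to a single bond. The varied group stands on C3, an atom outside the bond that forms and the bond that breaks, directly next to C2 and C8, which belong to them. Each product is a sulfenate ester: the methyl group on S5, S5 bonded to O7, O7 bonded to C8, and C2 now a terminal methylene, with the varied group still on C3.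

The numbers compared are electronic energies at B3LYP-D3(BJ)/def2-SVP; both media are asked on one set of geometries, optimised in the gas phase; no lower barrier is named where the two lie within 1.0 kcal/mol; both members' barriers are counted from the reactant at its lowest located minimum.

The barriers in the gas phase are 13.2 kcal/mol for the formyl member and 14.4 kcal/mol for the fluoro member: the formyl member has the lower one, by 1.2 kcal/mol.

In a conductor-like polarizable continuum model of toluene one finds a barrier of 14.2 kcal/mol for the formyl member and of 16.2 kcal/mol for the fluoro member; the gap is 2.0 kcal/mol, and the lower barrier is the formyl member's.

The change from the gas phase to the conductor-like model of toluene moves the formyl member's barrier by +1.0 kcal/mol and the fluoro member's by +1.8 kcal/mol; the gap between the two, counted as the fluoro member's barrier less the formyl member's, changes from +1.2 kcal/mol to +2.0 kcal/mol, by 0.8 kcal/mol.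

For the 156 pairs counted in this class, which 125 reactions make up, 1.5 kcal/mol is the median size of a barrier's move and 0.2 kcal/mol that of a gap's; eight of ten gaps move by 0.6 kcal/mol or less; the order that is called in the gas phase, in 86 pairs, stands in the conductor-like model of toluene in 77, is turned round in none and is too close to call in 9; the count holds this pair too.

Should a further pair of this class come up, the gap in the gas phase carries over to the conductor-like model of toluene as it is, within 0.6 kcal/mol in eight cases of ten; against a gap's 0.2 kcal/mol, a barrier's own median move is 1.5 kcal/mol: twice as much or more; how true the continuum model is lies outside these numbers.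

The gap of this pair moves by 0.8 kcal/mol, which lies beyond the 0.6 kcal/mol of eight in ten; the formyl member has the lower barrier in the gas phase and in the conductor-like model of toluene alike: the order holds.

How often such an estimate holds was counted on some computed cases of the class; for further cases it may hold less often.

Oxidised sulfur needs a larger basis than def2-SVP. On the same geometries the more reliable ωB97M-V/def2-TZVP gives gas-phase barriers of 24.2 kcal/mol for the formyl member and 28.5 kcal/mol for the fluoro member.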